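`CCOC(=O)[C:4]([CH:2]=[CH2:1])=[N+:5]=[N-:7]`

The bond to make is C1-N7, and the whole change is this step: `CCOC(=O)[C:4]([CH:2]=[CH2:1])=[N+:5]=[N-:7]>>CCOC(=O)[C:4]1=[CH:2][CH2:1][N:7]=[N:5]1`. The step drawn here, read from left to right, is a 1,5-electrocyclisation of a vinyldiazo compound to a 3H-pyrazole. C1 is the methylene end of the vinyl group in the starting material. N7 is the end nitrogen of the diazo group, and N5 is the nitrogen joined to C4. C1-C2 and C4-N5 drop to single bonds and C2-C4 rises to a double bond. C2 sits between C1 and C4, so the double bond moves along the chain by one position as the ring closes. No atom leaves and no bond breaks outright. N5-N7 is drawn as a double bond on both sides of the arrow, so the drawing alone leaves that bond open. The ester group stays on C4 on both sides of the arrow. The starting material is an open chain, and the product ring has five atoms, two of them nitrogen.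

Reading the drawing at the desk, the things left to find out are what the ring closure costs and where along the way the top comes. For the energies, barriers are counted from the minimum at the reactant end of the path; unless something else is named they are given in electronic energy, in the gas phase, at B3LYP-D3(BJ)/def2-SVP. For the bonds, charges are IAO charges and bond orders are Wiberg bond orders in the IAO basis.

Read the path from the reactant end, with the eye on C1 and N7. 3% into the stretch of the path in which the bonds change, the electronic energy at B3LYP-D3(BJ)/def2-SVP in the gas phase stands at 15.9 kcal/mol above the minimum at the reactant end of the path; C1-N7 is 2.57 Å long (bond order 0.12).

What does it cost to get over the top from the starting diazo compound? The climb comes out as a barrier of 29.1 kcal/mol in electronic energy above the minimum at the reactant end of the path at B3LYP-D3(BJ)/def2-SVP in the gas phase. A second level gives a barrier of 29.0 kcal/mol in electronic energy above the minimum at the reactant end of the path at ωB97M-V/def2-TZVP//B3LYP-D3(BJ)/def2-SVP in the gas phase.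

Where does that top lie along the stretch in which the bonds change? The transition state comes at 46% of the stretch of the path in which the bonds change, and judged by how far the bond changes have come, the transition state is central.

And C1-N7, the one new bond: where does it reach the midpoint of its change? C1-N7 is half changed at 51% of the stretch of the path in which the bonds change.

How many stages does the path take from one end to the other? The path runs in one stage.

Then C1 and N7 again, beyond the transition state. 77% into the stretch of the path in which the bonds change, the electronic energy at B3LYP-D3(BJ)/def2-SVP in the gas phase stands at 18.5 kcal/mol above the minimum at the reactant end of the path; C1-N7 is 1.83 Å long (bond order 0.82). At 77% of that stretch the path is not yet at its end: the energy there lies 17.4 kcal/mol above the minimum at the product end of the path. The calculation gives a 1.1 kcal/mol reaction energy in electronic energy between the minima at the two ends of the path at B3LYP-D3(BJ)/def2-SVP in the gas phase. With the geometries unchanged, a better level, ωB97M-V/def2-TZVP, gives this step a reaction energy of -6.7 kcal/mol. In electronic energy the step is therefore downhill, not uphill.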